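Which bonds have to change in `CO[B:1](OC)[CH2:7][CH:8]=[CH2:9].[CH2:2]=[O:5]>>CO[B:1](OC)[O:5][CH2:2][CH2:9][CH:8]=[CH2:7]`, and how high is the barrier for that step?

Start with the bonds that have to be made and broken. C9-C2 forms and B1-O5 forms, while C7-B1 breaks. That makes two new bonds and one lost, and all three can be read off the labels on the two sides of the arrow. Three further bonds change in order. C8-C7 rises to a double bond. C9-C8 drops to a single bond, and O5-C2 drops to a single bond as well.

Now look at what each partner brings. On the left, boron B1 carries two methoxy groups and a three-carbon chain, bound through C7, and that chain ends in the double bond between C8 and C9. The other partner is formaldehyde, whose carbon C2 has a double bond to oxygen O5. On the right, B1 still carries both methoxy groups, but its third bond now runs to O5, so boron is bound to three oxygens. O5 links B1 to C2, and C2 is bound to C9, which gives a chain of four carbons: C2, C9, C8, C7. The allyl chain has therefore been turned round: boron held it at C7, and it is now attached through C9, with C7 as a methylene end in the new double bond.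

Walk from atom to atom along the changing bonds: B1, O5, C2, C9, C8, C7, and back to B1. At the saddle point these reacting atoms form a ring of six atoms, in the shape of a boat. All of these changes belong to the same step, and the two methoxy groups stand outside the ring. What does that step cost in energy?

Each number in a solvent rests on single points at the gas-phase geometries, in electronic energy at B3LYP-D3(BJ)/def2-SVP, and is set against the gas phase; the barrier is counted from the complex of the two partners; up to 0.5 kcal/mol counts as about the same. For this step the calculation gives a barrier of 10.7 kcal/mol in the gas phase. Acetonitrile lowers the barrier by 0.7 kcal/mol in the conductor-like model and lowers it by 0.9 kcal/mol in SMD. Toluene lowers the barrier by 0.3 kcal/mol in the conductor-like model and lowers it by 0.4 kcal/mol in SMD: both count as about the same as in the gas phase. In the conductor-like model the barrier comes out about the same in acetonitrile and in toluene: 0.4 kcal/mol apart. The charges are IAO charges. The labelled atoms are boron B1, oxygen O5 and the carbons C2, C7, C8 and C9, and at them C9-C2 and B1-O5 form, C7-B1 breaks, C8-C7 rises to a double bond, and C9-C8 and O5-C2 drop to single bonds. Signs aside, the labelled atoms bear 0.21 e less charge at the transition state than at the reactant end of the path. Of every 100 steps computed alike whose labelled atoms bear over 0.10 e less charge, signs aside, at the transition state, acetonitrile in the conductor-like model lowers the barrier in 31, leaves it about the same in 36 and raises it in 33: this step is one of the 31 with the lower barrier; in SMD acetonitrile lowers this step's barrier.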